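Two drawings go on the board today. The first reaction is `C[C:11](=[N+:10]=[N-:6])/[C:5](C)=[N:7]/N>>C[c:11]1[n:10][n:6][n:7](N)[c:5]1C` and the second reaction is `C[CH2:2]/[C:9](O)=[NH+:4]\[CH2-:13]>>C/[CH:2]=[C:9](/O)[NH:4][CH3:13]`.

Start with the first reaction and read its left side, `C[C:11](=[N+:10]=[N-:6])/[C:5](C)=[N:7]/N`. You have two neighbouring carbon atoms, C11 and C5, and each carries a methyl group. C11 also carries a diazo group: it is double-bonded to N10, which has a formal positive charge, and N10 is double-bonded to the terminal N6, which has a formal negative charge. C5 is double-bonded to N7, and N7 bears an amino group, which makes that end of the molecule a hydrazone. Walk from N6 through N10, C11 and C5 to N7 and you have an open chain whose two ends are nitrogen atoms. Which bond turns that chain into a ring? It is N7-N6, which forms between the terminal diazo nitrogen and the hydrazone nitrogen, and it is the one new bond of the drawing. Nothing breaks.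

The right side is `C[c:11]1[n:10][n:6][n:7](N)[c:5]1C`. The product is a five-membered ring of three nitrogen atoms and two carbon atoms, a triazole. N7 keeps its amino group, C5 and C11 keep their methyl groups, and the formal charges on N10 and N6 are gone from the drawing. The ring is written with delocalised bonds, where the open chain had its double bonds written out one by one. Every atom that went in is still there, and the change is an isomerisation within one molecule. Count the bonds to hydrogen while you are here: three on each methyl group and two on the amino group, eight on the left and the same eight on the right.

All barriers here stand at ωB97M-V/def2-TZVP on geometries from B3LYP-D3(BJ)/def2-SVP in the gas phase; each barrier is counted from the minimum at the reactant end of the path. Zero-point and thermal terms come from a frequency calculation at B3LYP-D3(BJ)/def2-SVP, at 298.15 K. The first reaction's barrier in kcal/mol: electronic energy 10.0; with zero-point energy 9.7; enthalpy 9.3; free energy (harmonic, 1 atm) 10.6; free energy (low modes after Grimme, 1 M) 10.2.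

Now the second reaction, whose left side is `C[CH2:2]/[C:9](O)=[NH+:4]\[CH2-:13]`. The centre is C9, which bears a hydroxyl group, is double-bonded to N4 and is single-bonded to C2. N4 carries one hydrogen and a formal positive charge, and its other neighbour is C13, a methylene end with a formal negative charge. C2 is a methylene carbon too, with a methyl group on it, and one of its two hydrogens is H2. The molecule is neutral overall, with its two charges on neighbouring atoms. In the drawing H2 leaves C2 and arrives at C13: C2-H2 breaks and C13-H2 forms. C9-C2 rises to a double bond, and the carbon-nitrogen double bond at C9 is drawn single on the right.

That right side is `C/[CH:2]=[C:9](/O)[NH:4][CH3:13]`. C13 is now a methyl group on N4, N4 is an uncharged amine nitrogen that keeps its own hydrogen, and C9 holds the hydroxyl group, the nitrogen and the new double bond to C2. Both formal charges are gone. Count the bonds to hydrogen again. On the left there are two on the charged methylene end, one on nitrogen, one on oxygen, two on the other methylene carbon and three on the methyl group, nine altogether. On the right there are nine again, one of them in a new place.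

The second reaction's barrier in kcal/mol: electronic energy 14.1; with zero-point energy 12.1; enthalpy 11.3; free energy (harmonic, 1 atm) 13.2; free energy (low modes after Grimme, 1 M) 12.9. Moving the standard state from 1 atm to 1 M leaves both free-energy barriers as they are: in each reaction one species goes in and one saddle point comes out. The low modes' treatment after Grimme moves the first reaction's barrier by about -0.3 and the second's by about -0.2 kcal/mol in the last step, apart from the standard state.

Look at what the drawings share. Each starts from a single molecule with a positive formal charge on a nitrogen atom and a negative one on the atom next to it, and each ends as an uncharged isomer. Each has a carbon-nitrogen double bond on the left. The drawings also part in many places. One molecule has four nitrogen atoms and no oxygen, the other has one nitrogen and one oxygen. One closes a ring, the other stays an open chain. In the ring closure a bond forms between two nitrogen atoms while every old bond stays. In the hydrogen shift one bond forms and one breaks, and the travelling atom passes from one carbon to another. Set the two drawings next to each other, and you find that one or more of the bonds that form or break in the second reaction end at a hydrogen atom, in the first reaction none does; both start from one molecule and end as one.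

For the ring closure and the hydrogen shift, the calculation finds that the second reaction's barrier is the higher in both: by 4.1 kcal/mol in electronic energy and by 2.7 kcal/mol in free energy (low modes after Grimme, 1 M), a gap narrower by 1.4 kcal/mol. Your ring closure of the diazo hydrazone comes next: -0.3 kcal/mol is the first reaction's zero-point step; the 5,257 reactions from one molecule with no hydrogen among the atoms whose bonds form or break have a median of -1.9, with the first tenth at -3.3 and the last at -0.8 kcal/mol: it lies above the last. Now the shift of a hydrogen from one carbon to the other: -2.0 kcal/mol is the second reaction's zero-point step; the 830 reactions from one molecule, where a hydrogen goes from carbon to carbon, have a median of -3.7, with the first tenth at -5.2 and the last at -2.7 kcal/mol: it lies above the last. Put ring closure and hydrogen shift side by side again, and zero-point energy shifts the second reaction's barrier by -2.0 and the first reaction's by -0.3 kcal/mol; 1.7 kcal/mol lies between the two steps, and the lower one is the second reaction's. What happens to the stretch of C2-H2, the bond that breaks? In the computed spectra, the first reaction has eight modes above 2,500 cm-1 in the reactant and eight at the saddle point; the second has nine and eight; in both the first count equals the number of bonds to hydrogen atoms; in the second reaction one bond to hydrogen breaks, C2-H2, and one such mode is missing at the saddle point; in the first reaction none breaks and none is missing. With the bonds to hydrogen set apart from everything else in each molecule, of the two zero-point steps the modes above 2,500 cm-1 give 0.0 in the first reaction and -4.7 kcal/mol in the second, 4.7 kcal/mol apart, the lower in the second reaction; all other modes together give -0.3 in the first and +2.7 kcal/mol in the second. For your pair, ring closure beside hydrogen shift, as in 79 of 100 pairs of this kind, the reaction with a hydrogen among the atoms whose bonds form or break has the lower zero-point step. The modes above 2,500 cm-1 are the stretches of the bonds to hydrogen; in the second reaction the one such bond that breaks has no stretch of that kind at the saddle point: it has become the motion over the barrier, which carries no zero-point energy: so the second reaction's barrier with zero-point energy falls.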